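`CC(C)[C:1]1=[C:5](C(F)(F)F)[CH2:8][N:4]=[N:2][CH2:6]1>>CC(C)[C:1]([C:5](C(F)(F)F)=[CH2:8])=[CH2:6].[N:4]#[N:2]`

`N#Cc1ccc([C:1]2=[C:5](C(F)(F)F)[CH2:8][N:4]=[N:2][CH2:6]2)cc1>>N#Cc1ccc([C:1]([C:5](C(F)(F)F)=[CH2:8])=[CH2:6])cc1.[N:4]#[N:2]`

Taken from left to right as drawn, the one reaction is a retro-Diels-Alder loss of dinitrogen from a 3,6-dihydropyridazine to a diene and so is the other.

One group separates the two structures: an isopropyl group in the isopropyl member, a 4-cyanophenyl group in the 4-cyanophenyl member. Each left-hand side is a single molecule, a six-membered ring that holds two neighbouring nitrogen atoms joined by a double bond. Its atoms, in ring order, are C1, C5, C8, N4, N2 and C6; C5 bears a trifluoromethyl group, and C8 and C6 are methylene carbons. Each right-hand side holds two molecules: dinitrogen, made up of N4 and N2, and an open-chain diene with the carbon sequence C8, C5, C1, C6, in which C8 and C6 are the terminal methylene carbons. The bond changes are the same in both members. C8-N4 breaks, and C6-N2 breaks. C8-C5 rises to a double bond, and C1-C6 rises to a double bond. C5-C1 drops to a single bond. N2-N4 rises to a triple bond. The changed group sits on C1 on both sides of each reaction. That carbon is an end of C1-C6 and of C5-C1, and it stands next to C6, the carbon of the broken C6-N2. The isopropyl group is attached to C1 through its central carbon. The 4-cyanophenyl group is attached to C1 through a carbon of its benzene ring, and its cyano group stands para to that attachment, further off from the atoms whose bonds change.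

What is compared throughout is the electronic reaction energy in the gas phase; the structures of reactants and products were optimised once, at B3LYP-D3(BJ)/def2-SVP, and both levels use them; a reaction energy is, for both members, the difference between the separate, relaxed molecules of the two sides, left-hand side subtracted from right-hand side; lower means more negative or less positive, and a lower member is named only where the two differ by more than 1.0 kcal/mol.

For the reaction energy at B3LYP-D3(BJ)/def2-SVP the calculation returns -27.9 kcal/mol for the isopropyl member and -29.7 kcal/mol for the 4-cyanophenyl member: a difference of 1.8 kcal/mol, and the 4-cyanophenyl member lies lower.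

Taken at ωB97M-V/def2-TZVP, the reaction energy is -34.4 kcal/mol in the isopropyl member's case and -36.3 kcal/mol in the 4-cyanophenyl member's: a difference of 1.9 kcal/mol, and the 4-cyanophenyl member lies lower.

Run the 4-cyanophenyl member's reaction forwards and the isopropyl member's backwards, on paper: the energy of that exchange is the 4-cyanophenyl member's reaction energy less the isopropyl member's.

The isopropyl member's reaction energy shifts by -6.5 kcal/mol between B3LYP-D3(BJ)/def2-SVP and ωB97M-V/def2-TZVP; the 4-cyanophenyl member's shifts by -6.6 kcal/mol; the difference was -1.8 kcal/mol and becomes -1.9 kcal/mol: a change of 0.1 kcal/mol.

In this class, where 315 pairs of 253 reactions are counted, the median sizes are 4.5 kcal/mol for the shift of a reaction energy and 0.5 kcal/mol for the change of a difference; in eight pairs out of ten the change stays at 1.2 kcal/mol or less; of 240 pairs with a lower member at B3LYP-D3(BJ)/def2-SVP, that member is still the lower at ωB97M-V/def2-TZVP in 201, the other one in none, and the call is too close in 39; that count includes this pair.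

For a pair of the class that was not counted, estimate the difference at ωB97M-V/def2-TZVP by the one at B3LYP-D3(BJ)/def2-SVP; eight times out of ten the two lie within 1.2 kcal/mol; in 201 of the 240 ranked pairs the lower member stays the same; for a single reaction energy the median shift is 4.5 kcal/mol, two times the difference's 0.5 kcal/mol or more; what is measured is the change of level, not the error of either level.

For this pair the rule is off by 0.1 kcal/mol, a miss within the 1.2 kcal/mol that covers eight pairs in ten; the ranking is the same both times: the 4-cyanophenyl member lies lower at B3LYP-D3(BJ)/def2-SVP and at ωB97M-V/def2-TZVP.

How often such an estimate holds was counted on some computed cases of the class; for further cases it may hold less often.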